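In `C[C:5]([CH:8]=[CH2:7])=[CH2:9].C[C:1](c1ccccc1)=[S:2]>>C[C:5]1=[CH:8][CH2:7][C@@:1](C)(c2ccccc2)[S:2][CH2:9]1` two bonds form, C7-C1 and C9-S2, and C1-S2, C7-C8 and C5-C9 each drop to a single bond. The step drawn here, read from left to right, is a hetero-Diels-Alder reaction of a diene with a thiocarbonyl compound.

What does each molecule bring? The diene `[CH2:7]=[CH:8][C:5](=[CH2:9])C` is a chain of four carbons, C7, C8, C5 and C9, with C7 and C9 as its two methylene ends. C8 carries one hydrogen and C5 a methyl group. The thiocarbonyl compound `C[C:1](=[S:2])c1ccccc1` has its double bond between C1 and S2, and C1 carries a methyl group and a phenyl group.

Which end meets which? The methylene end on C8 meets the carbon of the thiocarbonyl group, and the methylene end on C5, beside the methyl group, meets the sulfur.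

What is new in the product? `C[C:5]1=[CH:8][CH2:7][C@@:1](C)(c2ccccc2)[S:2][CH2:9]1` has a six-membered ring that holds one sulfur atom. C8-C5 rises to a double bond, the one double bond of that ring. C1 now bears four single bonds, to methyl, phenyl, C7 and S2, and it is a stereocentre as drawn. S2 bears C1 and C9.

What shape does the saddle point have? There the reacting atoms form a ring of six atoms, and the arrangement is endo, with phenyl as the reference group.

The two barriers told here count from the separated molecules; in this class two molecules meet at the saddle point; all at B3LYP-D3(BJ)/def2-SVP, geometries and harmonic frequencies too, as ideal gases at 298.15 K and 1 atm each. Three terms lead from the electronic barrier to the free energy of activation: zero-point energy, thermal enthalpy, and minus the temperature times the entropy, each as a change. This step has an electronic barrier of 7.3 kcal/mol; in free energy it stands at 20.9 kcal/mol: a correction of +13.6 kcal/mol. Two molecules become one unit at the saddle point, so free motion turns into vibration: the entropy term alone comes to +13.0 kcal/mol.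

Counted over 148 of the class's steps, the correction has a median of +14.7 kcal/mol; the middle four fifths reach from +13.8 kcal/mol to +15.8 kcal/mol; the step told here lies under that range. With 14.7 kcal/mol added, the electronic barrier met the barrier in free energy within 1.1 kcal/mol in at least four of five counted steps; the same serves for a further step of the class. On this step the rule predicts 22.0 kcal/mol, the calculation finds 20.9 kcal/mol, 1.1 kcal/mol away, inside the margin; the margin is the greater distance from the median to an end of the range, so a step past the end nearer the median may still fall inside it.

How often such an estimate holds was counted on some computed cases of the class; for further cases it may hold less often.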